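Bonds to make and break in `CC[S:1]([CH2:4][CH3:6])=[N:9]C(=O)c1ccco1>>[CH2:6]=[CH2:4].CC[S:1][NH:9]C(=O)c1ccco1`: H6-N9 forms, while H6-C6 and C4-S1 break. As drawn, from left to right, this step is a syn elimination of a sulfilimine over five centres, the nitrogen taking the beta hydrogen, giving an alkene and a sulfenamide. The reactant is a neutral sulfilimine, drawn with a double bond between S1 and N9. S1 carries two ethyl groups, and one of them is the reacting one: C4 is its methylene carbon, bonded to S1, and C6 is its methyl carbon, which bears H6. N9 carries no hydrogen in the reactant. Its substituent is an acyl group, a carbonyl whose carbon is attached to a five-membered furan ring at the carbon next to the ring oxygen. Traced along the drawn bonds, the reacting atoms run N9, S1, C4, C6, H6, and H6-N9 is the link that closes that chain. Ethene is new on the product side: C6-C4 rises to a double bond. In the sulfenamide, N9 now bears the former H6, and a single bond joins it to S1, which now bears one ethyl group and N9. The geometries come from B3LYP-D3(BJ)/def2-SVP; the barriers, electronic energies in the gas phase, count from the reactant at its lowest located minimum. This step's barrier reads 23.9 kcal/mol at B3LYP-D3(BJ)/def2-SVP and 35.5 kcal/mol at ωB97M-V/def2-TZVP, a move by +11.6 kcal/mol. Computed alike, 95 steps of its class show a median move of +11.3 kcal/mol; the middle eight tenths reach from +9.9 kcal/mol to +12.2 kcal/mol: this step lies inside that span. The barrier at ωB97M-V/def2-TZVP of a next step computed alike is estimated by its barrier at B3LYP-D3(BJ)/def2-SVP with the class's median added, give or take 1.4 kcal/mol: for eight of ten or more of the counted steps the allowance was enough. By themselves this step's two barriers differ by 11.6 kcal/mol; counting the median in, the sum is 35.2 kcal/mol, the distance 0.3 kcal/mol: within the allowance. This step is one of the 95 steps counted.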